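Problem as set: methanol and nitrosoethane exchange partners, `C[OH:6].C[CH2:7][N:2]=O>>C[CH3:7].C[O:6][N:2]=O`. How high is the barrier, and what is the reaction energy? For the convention, what follows is electronic energy at B3LYP-D3/TZVP in the gas phase wherever nothing else is named, with each barrier counted from the separate reactants, each as the data set optimised it on its own. The RGD1 data set reports no path followed from this saddle point at a DFT level; it assigned the saddle point to this reaction with a trained classifier; the energies, at B3LYP-D3/TZVP, are the set's own, and the bond orders and charges are ours, at B3LYP-D3(BJ)/def2-SVP on the set's geometries.

Solution, beginning with the drawn structures. The reactants are `C[OH:6]` and `C[CH2:7][N:2]=O`. In methanol O6 carries H6 and a methyl group. In nitrosoethane C7 is a methylene carbon bonded to a methyl group and to N2, and N2 is doubly bonded to an oxygen. The products are `C[CH3:7]` and `C[O:6][N:2]=O`. Setting the two sides next to each other gives four changes. C7-H6 forms and N2-O6 forms. O6-H6 breaks and C7-N2 breaks. The nitrogen-oxygen double bond and both methyl groups are drawn the same on either side. The four reacting atoms C7, H6, O6 and N2 close a ring of four atoms at the transition state, and that is the kind of saddle point to think about.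

What would one expect with only the structures in hand? The forecaster reasoned that a four-membered cyclic arrangement gives poor orbital overlap. It reasoned that handing a hydrogen from oxygen to a saturated carbon while a heavy-atom bond is switched should be costly. The ethyl group was thought to offer next to no stabilisation to C7, and the methyl group on O6 was thought to be a spectator. For the geometry, the forecaster pictured the hydrogen sitting roughly in the middle between oxygen and carbon. The forecaster argued that the bond between the alkyl carbon and the nitroso nitrogen is weak, so that it should be found substantially stretched at the saddle point.

Now the height of the barrier. The calculation gives a 48.8 kcal/mol barrier in electronic energy at B3LYP-D3/TZVP in the gas phase (above the separate reactants, each as the data set optimised it on its own). On the barrier: the blind forecast of 58.0 kcal/mol for the barrier in electronic energy at B3LYP-D3/TZVP in the gas phase (above the separate reactants, each as the data set optimised it on its own) came out 9.2 kcal/mol too high.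

Next question: what do the two sides look like against each other in energy? The calculation gives a reaction energy in electronic energy at B3LYP-D3/TZVP in the gas phase (between the molecules of the two sides, each as the data set optimised it on its own) that comes to -0.7 kcal/mol. For the back reaction it gives a reverse barrier of 49.5 kcal/mol in electronic energy at B3LYP-D3/TZVP in the gas phase (above the separate products, each as the data set optimised it on its own).

Next question: where do the four ring atoms sit at the saddle point? The calculation gives lengths of 1.36 Å for C7-H6 and 2.05 Å for N2-O6 and 1.29 Å for O6-H6 and 2.28 Å for C7-N2 at the transition state. On the new bond to hydrogen: the forecast of 1.45 Å for C7-H6 came out 0.09 Å too long, which counts as a hit. On the bond between carbon and nitrogen: the forecast of 2.15 Å for C7-N2 came out 0.13 Å too short, which counts as a hit.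

Last question: how far has each bond changed in this one picture? A note on terms for later: by bond order is meant the Wiberg bond order in the IAO basis, by charge the IAO charge, at B3LYP-D3(BJ)/def2-SVP on the data set's geometries. For the two bonds that form, the bond order of C7-H6 at the transition state, 0.43, and that of N2-O6, 0.43, are about the same. For the two bonds that break, the bond order of O6-H6 at the transition state, 0.36, and that of C7-N2, 0.33, are about the same. As shares of the whole change between reactant and product: C7-N2 stands at 67% of its change in bond order at the transition state, and C7-H6 stands at 45% of its change in bond order. The other pair: O6-H6 stands at 58% of its change in bond order, and N2-O6 stands at 37% of its change in bond order. Comparing around C7: C7-N2 is further along than C7-H6 at the transition state. Comparing around N2: at the transition state, C7-N2 is further along than N2-O6. Averaged over the ring, the four forming and breaking bonds have made 52% of their change in bond order on average at the transition state, and the saddle point is central. The calculation also gives a synchronicity of 0.86 at the transition state. For the charges around the ring it gives C7 with a charge of -0.40 e at the transition state, H6 with a charge of 0.26 e and O6 with a charge of -0.46 e. The remaining ring atom is N2 with a charge of 0.22 e.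

Answer: a barrier of 48.8 kcal/mol in electronic energy at B3LYP-D3/TZVP in the gas phase (above the separate reactants, each as the data set optimised it on its own); a reaction energy of -0.7 kcal/mol in electronic energy at B3LYP-D3/TZVP in the gas phase (between the molecules of the two sides, each as the data set optimised it on its own). A second calculation, at the more reliable ωB97M-V/def2-TZVP//B3LYP-D3(BJ)/def2-SVP and with each molecule at its lowest located minimum, gives this step a forward barrier of 59.8 kcal/mol.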